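`C[N+:8](C)([C@@H:1](c1ccncc1)[CH:6]=[CH2:3])[O-:2]`

Two methyl groups and the oxygen O2 sit on the nitrogen N8 of the reactant, and the fourth group on N8 is C1, which bears one hydrogen, a vinyl group and a pyridine ring joined through the ring carbon opposite the ring nitrogen: `C[N+:8](C)([C@@H:1](c1ccncc1)[CH:6]=[CH2:3])[O-:2]>>C[N:8](C)[O:2][CH2:3]/[CH:6]=[CH:1]\c1ccncc1`. As drawn, from left to right, this step is a [2,3]-Meisenheimer rearrangement of an allylic amine oxide. N8 carries a formal positive charge and O2 a formal negative charge. C1 is a stereocentre as drawn. The vinyl group runs from C6, which is bonded to C1, out to C3, a methylene end. C3-O2 forms and C1-N8 breaks. C3-C6 drops to a single bond, and C6-C1 rises to a double bond. In the product O2 stands between N8 and C3, and neither formal charge remains. C1 now bears one hydrogen and the pyridine ring, and the new double bond is drawn cis, with the pyridine ring on C1 and C3 on C6 on the same side. One level serves throughout, B3LYP-D3(BJ)/def2-SVP, and the energies are electronic; every barrier is taken from the reactant at its lowest located minimum; the geometries are those optimised in the gas phase, and a solvent model enters by single-point energies on them. In a conductor-like polarizable continuum model of acetonitrile this step's barrier is 13.0 kcal/mol; in the SMD (solvation model based on density) continuum model of acetonitrile it is 12.0 kcal/mol: the change of model shifts the barrier by -1.0 kcal/mol. Looking at all 89 counted steps of this class, the median of the shifts is -1.0 kcal/mol, and -1.5 kcal/mol to -0.8 kcal/mol is the span of eight in ten; this step belongs to those counted and lies within that span. As for a further step of this class, take 1.0 kcal/mol off the value in the conductor-like model of acetonitrile, and the result estimates that step's barrier in the SMD model of acetonitrile; that estimate has a margin of 0.5 kcal/mol (so far does the span reach from its median); no error of a continuum model is in that margin, only the spread of the shift. Put to this step, the rule gives 13.0 kcal/mol less 1.0 kcal/mol, or 12.0 kcal/mol: to the tenth the barrier computed in the SMD model of acetonitrile; without the 1.0 kcal/mol of the rule the gap is 1.0 kcal/mol. On the same geometries the more reliable ωB97M-V/def2-TZVP puts this step's gas-phase barrier 11.4 kcal/mol higher than B3LYP-D3(BJ)/def2-SVP does.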